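`C[C:9]1(C)[CH2:7][C:4](=O)[N:2]1c1ccco1`

As a synthetic chemist I look at the drawing first. The left side is a four-membered ring with a carbonyl group in it. Going round it, the atoms are N2, C4, C7 and C9. N2 carries the furan ring and is bonded to the carbonyl carbon C4. C9 carries two methyl groups and is bonded to N2. C7 is a plain methylene group between C9 and C4. The whole change reads `C[C:9]1(C)[CH2:7][C:4](=O)[N:2]1c1ccco1>>C[C:9](C)=[CH2:7].O=[C:4]=[N:2]c1ccco1`. One molecule goes in and two come out. The step drawn here, read from left to right, is a [2+2] cycloreversion of a beta-lactam to an alkene and an isocyanate.

Now the bonds, straight from the structures. C7-C4 breaks and C9-N2 breaks. C7-C9 rises to a double bond in the alkene, and N2-C4 rises to a double bond in the isocyanate. The furan ring stays on N2, the oxygen stays on C4, and both methyl groups stay on C9.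

The saddle point between these two sides and the minima on both sides were optimised at B3LYP-D3(BJ)/def2-SVP. Each of the other two levels is a single point on those geometries. What does each level give for the barrier? What does each give for the reaction energy? How far apart do the numbers stand?

Here the level is B3LYP-D3(BJ)/def2-SVP in the gas phase, energies are told in electronic energy and a barrier is measured from the reactant at its lowest located minimum, save where something else is named. For the climb to the saddle point, the calculation arrives at a barrier that comes to 44.1 kcal/mol above the reactant at its lowest located minimum, in electronic energy at B3LYP-D3(BJ)/def2-SVP in the gas phase. Between the two sides, it has a reaction energy that comes to 19.7 kcal/mol between the separate, relaxed molecules of the two sides, in electronic energy at B3LYP-D3(BJ)/def2-SVP in the gas phase.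

Next come the two other basis sets, one at a time. The first single point brings a barrier that comes to 41.6 kcal/mol above the reactant at its lowest located minimum, in electronic energy at B3LYP-D3(BJ)/6-31G(d)//B3LYP-D3(BJ)/def2-SVP in the gas phase. For the two sides it brings a reaction energy that comes to 20.0 kcal/mol between the separate, relaxed molecules of the two sides, in electronic energy at B3LYP-D3(BJ)/6-31G(d)//B3LYP-D3(BJ)/def2-SVP in the gas phase. With B3LYP-D3(BJ)/def2-SVP as the reference, B3LYP-D3(BJ)/6-31G(d)//B3LYP-D3(BJ)/def2-SVP gives a barrier, counted from the reactant at its lowest located minimum, that is 2.5 kcal/mol lower, in electronic energy in the gas phase.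

The remaining basis set is the last stop. Here the saddle point stands at a barrier that comes to 39.9 kcal/mol above the reactant at its lowest located minimum, in electronic energy at B3LYP-D3(BJ)/def2-TZVP//B3LYP-D3(BJ)/def2-SVP in the gas phase. The two sides are separated by a reaction energy that comes to 12.8 kcal/mol between the separate, relaxed molecules of the two sides, in electronic energy at B3LYP-D3(BJ)/def2-TZVP//B3LYP-D3(BJ)/def2-SVP in the gas phase. With B3LYP-D3(BJ)/def2-SVP as the reference, B3LYP-D3(BJ)/def2-TZVP//B3LYP-D3(BJ)/def2-SVP gives a barrier, counted from the reactant at its lowest located minimum, that is 4.2 kcal/mol lower, in electronic energy in the gas phase. Outside that comparison, ωB97M-V/def2-TZVP, which benchmarks usually find more accurate, gives this step a barrier of 50.6 kcal/mol and a reaction energy of +20.2 kcal/mol on the same geometries.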